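Start with what you can read off the drawing, and for that you need the reaction: `C/[CH:4]=[CH:3]/[CH2:5][SiH2:9]Cc1ccccc1>>C[C@@H:4]([CH:3]=[CH2:5])[SiH2:9]Cc1ccccc1`. What sits on the reacting atoms in the reactant, `C/[CH:4]=[CH:3]/[CH2:5][SiH2:9]Cc1ccccc1`? C4 carries a methyl group and one hydrogen, and a double bond joins it to C3. C3 carries one hydrogen and has C4 and C5 as its two carbon neighbours. C5 is a methylene group standing between C3 and Si9. Si9 carries two hydrogens and a benzyl group, whose methylene carbon ties it to the phenyl ring. So the chain C4, C3, C5 has the methyl group at one end and silicon at the other. As drawn, from left to right, this step is a 1,3-silyl shift of an allylsilane.

What does the product, `[CH2:5]=[CH:3][C@H:4](C)[SiH2:9]Cc1ccccc1`, look like? Si9 now stands on C4, and C3 and C5 make up a vinyl group with a terminal methylene. C4 bears four different groups: the methyl group, one hydrogen, Si9 and that vinyl group. The product is drawn with a defined configuration at C4.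

Which bonds change? Si9-C4 forms. Si9-C5 breaks. C5-C3 rises to a double bond. C3-C4 drops to a single bond. That makes one bond formed and one broken, while the double bond changes its place along the chain of three carbons.

What happens at each end of that chain? C5 starts with silicon and two hydrogens on it, and it ends with the two hydrogens alone. C4 starts with the methyl group and one hydrogen, and it ends with both of these and silicon as well. And at silicon? Count its bonds on each side: Si9 has four in the reactant and four in the product, to its two hydrogens, to the benzyl carbon and to one carbon of the chain. That carbon is C5 on the left and C4 on the right. The methyl group, the two hydrogens on Si9 and the benzyl group are drawn the same on both sides.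

How far a bond has come means the share that it has made of its change in Wiberg bond order between the path's two ends; energies are electronic, at B3LYP-D3(BJ)/def2-SVP, in the gas phase, counted from the minimum at the reactant end of the path. The barrier comes to 52.0 kcal/mol, the reaction energy to +3.8 kcal/mol. The saddle point has Si9-C4 at 2.33 Å (bond order 0.26) and Si9-C5 at 2.34 Å (bond order 0.25). There the two forming and breaking bonds have come 51% of their way on the mean; in its class, 45 steps computed alike, the median is 52% and eight of ten lie between 50% and 54%: this step lies at the lower edge of that span, within a point of its end. Cut in two at their median reaction energy, +4.2 kcal/mol, these steps part so: the less uphill half has its saddle points at a median of 51%, the other half at 53%: in this class the bonds have come less far at the saddle points of the less uphill steps; this step is of the less uphill half. Beside two other classes computed alike, from the most downhill on, each with its median reaction energy and the median of how far the bonds have come at its saddle points: 3,859 steps of the kind a Diels-Alder reaction: -34.9 kcal/mol, 35%; 56 steps of the kind a 1,3-shift of a silyl group from carbon to oxygen: -7.7 kcal/mol, 54%; this step's own class, 45 steps: +4.2 kcal/mol, 52%. In 0 of every 100 steps of this step's class the bond that stands in Si9-C4's place is further along at the saddle point than the one in Si9-C5's, in 100 the other way round; in 0 the two are level or no call can be made; in this step Si9-C5 is the further along. On a next step of this step's class allow for 2 points to either side of the class's median: eight of ten or more of its steps lie within that; less far the less uphill that next step is.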